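Let us put the two structures on the board and read what sits around the reacting atoms. The first partner is `C[O:8][C:2][O:6]C`: C2 has only two neighbours, O8 and O6, and each of these oxygens carries a methyl group. The second partner is `COC[C:7](C(=O)OC)=[CH2:4]`: C4 is a plain methylene end, and C7 bears an ester group and a methoxymethyl group. In the product `COC[C@@:7]1(C(=O)OC)[C@:2]([O:8]C)([O:6]C)[CH2:4]1` C2 is joined to both alkene carbons, so a three-membered ring has closed. C2-C4 forms, C2-C7 forms, and C4-C7 drops to a single bond.

What would one expect from the drawing alone? The forecaster reasoned that the two oxygens on C2 feed their lone pairs into its empty orbital, so that the carbene should attack with its own filled lone pair. It reasoned that the ester group pulls density out of the double bond, and that C4 should be the depleted end. The forecaster thought that C7 would carry a growing negative charge best, next to the carbonyl group. The forecaster expected C2-C4 to change before C2-C7. It expected C2-C7 to close on the same slope beyond the saddle point, and it guessed one continuous stage. The forecaster argued that the oxygens should steady the carbene and push the barrier up somewhat, while the pairing of the two partners should keep it down. It reasoned that two strong new bonds would release a good deal of energy, so the transition state should be early.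

Now we walk along the computed path. Two conventions before any number goes on the board: energies are given in electronic energy at B3LYP-D3(BJ)/def2-SVP in the gas phase, unless something else is named, and a barrier is counted from the complex of the two partners. Also, by bond order is meant the Wiberg bond order in the IAO basis.

We stop at the top of the profile and look at the two distances from C2 to the alkene carbons. There, 32% into the stretch of the path in which the bonds change, the electronic energy at B3LYP-D3(BJ)/def2-SVP in the gas phase stands at 5.3 kcal/mol above the complex of the two partners; C2-C4 is 2.10 Å long (bond order 0.38), C2-C7 is 2.74 Å long (0.17). Where does this top lie on the path? In the calculation, the transition state comes at 32% of the stretch of the path in which the bonds change. On its position, the blind forecast that the transition state would be early holds: judged by how far the bond changes have come, the transition state is early.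

How high is it? The path's own level gives a barrier of 5.3 kcal/mol in electronic energy above the complex of the two partners at B3LYP-D3(BJ)/def2-SVP in the gas phase. A single-point energy on the same geometry gives a barrier of 10.6 kcal/mol in electronic energy above the complex of the two partners at ωB97M-V/def2-TZVP//B3LYP-D3(BJ)/def2-SVP in the gas phase. The blind forecast of 7.0 kcal/mol for the barrier in electronic energy above the complex of the two partners at B3LYP-D3(BJ)/def2-SVP in the gas phase was 1.7 kcal/mol too high, which counts as a hit.

Next we ask how the two new bonds share the path. For the bond to the methylene end, C2-C4 reaches half of its change at 36% of the stretch of the path in which the bonds change. For the bond to the substituted carbon, C2-C7 reaches half of its change at 79% of that stretch. Concerning the sequence, the blind forecast that C2-C4 would change before C2-C7 along the path holds: along the path C2-C7 lags behind C2-C4.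

We then go to the product end of the stretch and look at the same two distances, with the ring now drawn closed. Here 100% into the stretch of the path in which the bonds change, the electronic energy at B3LYP-D3(BJ)/def2-SVP in the gas phase stands at 25.5 kcal/mol below the complex of the two partners; C2-C4 is 1.46 Å long (bond order 1.00), C2-C7 is 1.65 Å long (0.76).

What remains is the form of the path as a whole, and as to that, the blind forecast that the path would run in one stage does not hold: the path runs in two stages through a single transition state, with no minimum between them.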